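Look at the ring of five atoms in which the bonds change, and read it off the reaction as drawn: `N#CC[N:2]=[N+:9]=[N-:7].CC(=O)OC[C:6]1=[CH:3]CCC1>>CC(=O)OC[C@:6]12CCC[C@H:3]1[N:7]=[N:9][N:2]2CC#N`. The step drawn here, read from left to right, is a 1,3-dipolar cycloaddition of an azide to an alkene.

The azide `N#CC[N:2]=[N+:9]=[N-:7]` brings three nitrogens in a row. N2 carries the methylene with the cyano group, N9 stands in the middle with the positive charge, and N7 is the end atom with the negative charge. The alkene `CC(=O)OC[C:6]1=[CH:3]CCC1` is a cyclopentene. C6 and C3 are the two carbons of its double bond. C6 has no hydrogen and carries the side chain, a methylene linked through oxygen to the ester group, while C3 carries one hydrogen.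

Two bonds form: N2-C6 and N7-C3. C6-C3 drops to a single bond, and N2-N9 drops to a single bond as well. In the product `CC(=O)OC[C@:6]12CCC[C@H:3]1[N:7]=[N:9][N:2]2CC#N`, three nitrogens and two carbons make up a new ring, fused to the carbon ring at C6-C3. The methylene with the cyano group stays on N2, the ester side chain stays on C6, and N7 and N9 are joined by a double bond.

That much anyone can read from the drawing. A chemist planning this step also wants to know how the path runs from one side of the arrow to the other.

From here on, energies are given in electronic energy at B3LYP-D3(BJ)/def2-SVP in the gas phase and a barrier is counted from the complex of the two partners, unless something else is named. Bond orders are Wiberg bond orders in the IAO basis and charges are IAO charges.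

The bonds to watch on the way are N2-C6 and N7-C3, the two that the ring needs to close. 2% of the way along the stretch of the path in which the bonds change, the electronic energy at B3LYP-D3(BJ)/def2-SVP in the gas phase lies 10.9 kcal/mol above the complex of the two partners; N2-C6 measures 2.54 Å (bond order 0.05), N7-C3 measures 2.56 Å (0.06).

Where on this stretch is the transition state? The transition state is reached at 39% of the stretch of the path in which the bonds change.

What separates N2 from C6 and N7 from C3 at that point? 39% of the way along the stretch of the path in which the bonds change, the electronic energy at B3LYP-D3(BJ)/def2-SVP in the gas phase lies 18.9 kcal/mol above the complex of the two partners; N2-C6 measures 2.22 Å (bond order 0.28), N7-C3 measures 2.13 Å (0.36).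

How high is that point, counted as a barrier? In the calculation the step has a barrier that comes to 18.9 kcal/mol above the complex of the two partners, in electronic energy at B3LYP-D3(BJ)/def2-SVP in the gas phase. A second calculation on the same structures gives a barrier that comes to 23.2 kcal/mol above the complex of the two partners, in electronic energy at ωB97M-V/def2-TZVP//B3LYP-D3(BJ)/def2-SVP in the gas phase.

How far have the two forming bonds come by then? Early or late is judged here by the bond orders: on average the two forming bonds have come 33% of their way at the transition state (early under 40%, late over 60%), which makes it early; the place on the way, in per cent of the stretch, is a second measure. The path has a single stage.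

The bonds to look at again are N2-C6 and N7-C3. 100% of the way along the stretch of the path in which the bonds change, the electronic energy at B3LYP-D3(BJ)/def2-SVP in the gas phase lies 16.7 kcal/mol below the complex of the two partners; N2-C6 measures 1.62 Å (bond order 0.88), N7-C3 measures 1.51 Å (0.96). The point at 100% of that stretch is not the path's end: its energy stands 8.8 kcal/mol above the minimum at the product end of the path. The whole path carries a reaction energy of -25.5 kcal/mol between the minima at the two ends of the path, in electronic energy at B3LYP-D3(BJ)/def2-SVP in the gas phase.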